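Which groups sit on the reacting atoms of `CN(C)C(=O)[C@@H:4]([CH3:5])[S@@:1](C)=[O:9]`? C4 carries the dimethylamide group through its carbonyl carbon, along with one hydrogen, the methyl carbon C5 and the sulfur S1. C5 carries three hydrogens, and H5 is one of them. S1 carries a methyl group and O9, which is drawn with a double bond to sulfur. Both C4 and S1 are drawn as stereocentres.

What does the step look like from end to end? One molecule goes in and two come out: `CN(C)C(=O)[C@@H:4]([CH3:5])[S@@:1](C)=[O:9]>>CN(C)C(=O)[CH:4]=[CH2:5].C[S:1][OH:9]`. As drawn, from left to right, this step is a sulfoxide syn elimination.

Which bonds change? Two bonds break and one forms. H5-C5 breaks, and the hydrogen H5 passes from carbon to oxygen. H5-O9 forms. C4-S1 breaks, and this separates the sulfur, with its oxygen and methyl group, from the carbon chain. C5-C4 rises to a double bond.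

Which parts of the reactant stay outside these changes? The dimethylamide group stays on C4, and its carbonyl carbon keeps its link to that atom. The methyl group stays on S1, and O9 stays on S1 as well.

What does each reacting atom bear in the products? The carbon product is `[CH2:5]=[CH:4]C(=O)N(C)C`, in which C4 bears one hydrogen and the dimethylamide group, while C5 bears two hydrogens. The sulfur product is `C[S:1][OH:9]`, in which S1 bears its methyl group and a single bond to O9, and O9 now bears the former H5.

Both barriers are electronic energies in the gas phase, counted from the reactant at its lowest located minimum, on geometries from B3LYP-D3(BJ)/def2-SVP. From B3LYP-D3(BJ)/def2-SVP to B3LYP-D3(BJ)/def2-TZVP this step's barrier goes from 25.4 kcal/mol to 30.7 kcal/mol: by +5.3 kcal/mol. In its class, 35 steps computed alike, the same change comes to +6.5 kcal/mol in the median and to between +6.0 kcal/mol and +7.2 kcal/mol in eight of ten: this step lies under the lower end of that span. What to allow for on a next step of this class computed alike: 0.7 kcal/mol around the barrier at B3LYP-D3(BJ)/def2-SVP with the class's median added, as in eight of ten or more of these steps. For this step the sum is 31.9 kcal/mol and the barrier at B3LYP-D3(BJ)/def2-TZVP 30.7 kcal/mol: 1.2 kcal/mol apart, outside the allowance; without the median added the miss is 5.3 kcal/mol; this step is itself among the 35 steps counted.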